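`C=[C:4]1[O:9][C:8](=O)[C@@:3]1(C)C(OC)OC`

C3-C4 and C8-O9 have to be broken, and C3-C8 and O9-C4 have to become double bonds, in `C=[C:4]1[O:9][C:8](=O)[C@@:3]1(C)C(OC)OC>>C=[C:4]=[O:9].COC(OC)[C:3](C)=[C:8]=O`. The step drawn here, read from left to right, is a [2+2] cycloreversion of a 4-alkylidene beta-lactone to two ketenes. The reactant `C=[C:4]1[O:9][C:8](=O)[C@@:3]1(C)C(OC)OC` is built on a four-membered ring of C3, C4, O9 and C8. O9 is the ring oxygen, bonded to C4 and to C8. C8 carries a carbonyl oxygen outside the ring, so C8 and O9 make up the ester unit of the lactone. C4 carries a methylene end, joined to it by a double bond outside the ring. C3 is the saturated ring atom: it is bonded to C4 and to C8 within the ring, and it also carries a methyl group and a dimethoxymethyl group, whose central carbon holds two methoxy groups and one hydrogen. With four different substituents, C3 is a stereocentre, and the drawn structure specifies its configuration. The two bonds to be broken lie on opposite sides of the ring and share no atom, and the same is true of the other two ring bonds, C3-C8 and O9-C4. Neither the methylene double bond at C4 nor the carbonyl double bond at C8 is among the bonds that change. The ring opens into two molecules. In the ketene `C=[C:4]=[O:9]`, O9-C4 has risen to a double bond, so that C4 bears the methylene end and O9 is a terminal oxygen. In the ketene `COC(OC)[C:3](C)=[C:8]=O`, C3-C8 has risen to a double bond, so that C8 bears the carbonyl oxygen and C3 bears the methyl and dimethoxymethyl groups. The geometries come from B3LYP-D3(BJ)/def2-SVP; the barriers, electronic energies in the gas phase, count from the reactant at its lowest located minimum. Between B3LYP/def2-SVP and B3LYP-D3(BJ)/def2-SVP this step's barrier moves by -1.2 kcal/mol: from 49.7 kcal/mol to 48.5 kcal/mol. The 42 steps of its class computed alike show -1.3 kcal/mol in the median for that change, eight of ten between -1.9 kcal/mol and -1.0 kcal/mol: this step lies inside that span. In eight of ten or more of these steps the class's median, added to the barrier at B3LYP/def2-SVP, gave the barrier at B3LYP-D3(BJ)/def2-SVP to within 0.6 kcal/mol: on a next step of the class computed alike allow for that much. This step's own sum, 48.4 kcal/mol, misses its barrier at B3LYP-D3(BJ)/def2-SVP by 0.1 kcal/mol: within the allowance; with nothing added the two barriers lie 1.2 kcal/mol apart; this step is one of the 42 steps counted.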